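Good, let's begin at the reactant end of the path, where every bond is still as drawn. Here is the reaction: `C[C:1]1([CH3:8])C[N-:5][NH+:6]=[C:4]1N>>C[C:1]1=[C:4](N)[NH:6][N:5]([CH3:8])C1`.

Take the left side, `C[C:1]1([CH3:8])C[N-:5][NH+:6]=[C:4]1N`, atom by atom. You have a five-membered ring built from C1, a methylene carbon, N5, N6 and C4. C1 carries two methyl groups, and one of them is labelled C8. N5 carries the negative charge. N6 carries a hydrogen and the positive charge, and it has a double bond to C4, which also bears the amino group.

Now the right side, `C[C:1]1=[C:4](N)[NH:6][N:5]([CH3:8])C1`. The ring is still five-membered, the charges are gone, and C1 keeps a single methyl group. C4 keeps its amino group, N6 keeps its hydrogen, and the methylene carbon still links C1 to N5. Where did C8 go? You find it on N5. So C8-C1 breaks and C8-N5 forms. What else changes in the drawing? C4-C1 rises to a double bond and N6-C4 drops to a single bond. N5-N6 is drawn as a single bond on both sides.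

By bond order is meant the Wiberg bond order in the IAO basis. We want heights too: the level is B3LYP-D3(BJ)/def2-SVP in the gas phase and the energies are given in electronic energy, unless something else is named; a barrier is counted from the minimum at the reactant end of the path. Along the path the bonds change in one stage.

Keep three things open as we walk: how high the path climbs, how far the bond changes have come at the top, and where the transition state lies.

Take C8 and its distances to N5 and to C1: at 2% of the stretch of the path in which the bonds change the electronic energy at B3LYP-D3(BJ)/def2-SVP in the gas phase is 22.9 kcal/mol above the minimum at the reactant end of the path, with C8-N5 at 2.65 Å (bond order 0.04), C8-C1 at 1.76 Å (0.90).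

How high is the top of the path? The climb comes out as a 52.1 kcal/mol barrier in electronic energy above the minimum at the reactant end of the path at B3LYP-D3(BJ)/def2-SVP in the gas phase, and beside it stands a 55.5 kcal/mol barrier in electronic energy above the minimum at the reactant end of the path at ωB97M-V/def2-TZVP//B3LYP-D3(BJ)/def2-SVP in the gas phase.

How far have the bond changes come at the transition state? Judged by how far the bond changes have come at the transition state, 51% on average (under 40% early, over 60% late), the transition state is central; the per cent of the stretch says where it lies on the way, which is another measure.

And where does it lie along the way? The transition state lies at 46% of the stretch of the path in which the bonds change.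

Stay at that point, and read C8-N5 and C8-C1 there: at 46% of the stretch of the path in which the bonds change the electronic energy at B3LYP-D3(BJ)/def2-SVP in the gas phase is 52.1 kcal/mol above the minimum at the reactant end of the path, with C8-N5 at 2.38 Å (bond order 0.41), C8-C1 at 2.35 Å (0.37).

At 46% of that stretch the path is not yet at its end: the energy there lies 58.3 kcal/mol above the minimum at the product end of the path. For the step as a whole, the calculation gives a -6.2 kcal/mol reaction energy in electronic energy between the minima at the two ends of the path at B3LYP-D3(BJ)/def2-SVP in the gas phase.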